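`CC(C)CC[S:4][O:1][CH2:8][C:3]#[CH:7]`

Five atoms make up the ring in which the bonds change at the transition state, S4, O1, C8, C3 and C7, and the reaction as drawn is `CC(C)CC[S:4][O:1][CH2:8][C:3]#[CH:7]>>CC(C)CC[S@@:4]([CH:7]=[C:3]=[CH2:8])=[O:1]`. Reading the two sides, C7-S4 forms and C8-O1 breaks in the same step. C3-C8 rises to a double bond, O1-S4 rises to a double bond, and C7-C3, drawn triple on the left, is drawn double on the right. The step drawn here, read from left to right, is a [2,3]-sigmatropic rearrangement of a propargylic sulfenate to an allenyl sulfoxide.

A sceptic asks what has to be settled before anyone quotes a barrier for this saddle point. Which kind of energy is meant? From which zero is it counted? Does the figure move when the kind of energy changes?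

A convention has to come in here: unless something else is named, an energy here is an electronic energy at ωB97M-V/def2-TZVP on geometries from B3LYP-D3(BJ)/def2-SVP in the gas phase, and a barrier is counted from the reactant at its lowest located minimum. The saddle point then shows a barrier of 22.7 kcal/mol in electronic energy above the reactant at its lowest located minimum at ωB97M-V/def2-TZVP//B3LYP-D3(BJ)/def2-SVP in the gas phase. Vibrations have no part in that figure yet. Zero-point energy is the vibrational energy that a molecule keeps even in its lowest vibrational state. What happens once it is included? With it, the calculation reports a barrier of 21.3 kcal/mol in electronic energy with zero-point energy above the reactant at its lowest located minimum at ωB97M-V/def2-TZVP//B3LYP-D3(BJ)/def2-SVP in the gas phase. Going from electronic energy to electronic energy with zero-point energy at B3LYP-D3(BJ)/def2-SVP in the gas phase lowers the barrier, counted from the reactant at its lowest located minimum, by 1.4 kcal/mol.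

The next thing to check is enthalpy. Here the saddle point has a barrier of 20.9 kcal/mol in enthalpy above the reactant at its lowest located minimum at ωB97M-V/def2-TZVP//B3LYP-D3(BJ)/def2-SVP in the gas phase. Going from electronic energy to enthalpy at B3LYP-D3(BJ)/def2-SVP in the gas phase lowers the barrier, counted from the reactant at its lowest located minimum, by 1.8 kcal/mol.

Does free energy tell a different story? The harmonic treatment yields a barrier of 22.6 kcal/mol in free energy (harmonic, 1 atm) above the reactant at its lowest located minimum at ωB97M-V/def2-TZVP//B3LYP-D3(BJ)/def2-SVP in the gas phase. Going from electronic energy to free energy (harmonic, 1 atm) at B3LYP-D3(BJ)/def2-SVP in the gas phase moves the barrier, counted from the reactant at its lowest located minimum, by 0.1 kcal/mol, which counts as about the same.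

How much hangs on the low modes? Treated after Grimme, they give a barrier of 21.9 kcal/mol in free energy (low modes after Grimme, 1 atm) above the reactant at its lowest located minimum at ωB97M-V/def2-TZVP//B3LYP-D3(BJ)/def2-SVP in the gas phase. Going from electronic energy to free energy (low modes after Grimme, 1 atm) at B3LYP-D3(BJ)/def2-SVP in the gas phase moves the barrier, counted from the reactant at its lowest located minimum, by 0.8 kcal/mol, which counts as about the same.

And what of the standard state? The harmonic treatment there gives a barrier of 22.6 kcal/mol in free energy (harmonic, 1 M) above the reactant at its lowest located minimum at ωB97M-V/def2-TZVP//B3LYP-D3(BJ)/def2-SVP in the gas phase. The treatment of the low modes there gives a barrier of 21.9 kcal/mol in free energy (low modes after Grimme, 1 M) above the reactant at its lowest located minimum at ωB97M-V/def2-TZVP//B3LYP-D3(BJ)/def2-SVP in the gas phase.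

From where does the count start? One molecule reacts here, so the zero lies on that molecule. The path offers a start of its own, and there the calculation finds a barrier of 22.7 kcal/mol in electronic energy above the minimum at the reactant end of the path at ωB97M-V/def2-TZVP//B3LYP-D3(BJ)/def2-SVP in the gas phase.

Where does the step lead? The reaction has a reaction energy in electronic energy between the minima at the two ends of the path at B3LYP-D3(BJ)/def2-SVP in the gas phase that comes to 4.5 kcal/mol. It also has a reaction energy in electronic energy between the minima at the two ends of the path at ωB97M-V/def2-TZVP//B3LYP-D3(BJ)/def2-SVP in the gas phase that comes to -4.3 kcal/mol.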